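`C[C@@H](O)[C@@H:8](C)[C:3]#[N:7]`

Bond C8-N7 has to be made and bond C8-C3 broken in `C[C@@H](O)[C@@H:8](C)[C:3]#[N:7]>>C[C@@H](O)[C@@H:8](C)[N+:7]#[C-:3]`. A class here gathers steps in which the same bonds change; in this step a carbon-nitrogen bond forms and a carbon-carbon bond breaks; its fellow members are steps that start from one molecule, from two public data sets, recomputed here. Of a structure only the changing bonds, and which of them have an atom in common, decide on membership; 10 non-hydrogen atoms is the largest member's size. The reactant is an open-chain nitrile that also carries a secondary alcohol. C8 is a stereocentre, and its four substituents are a hydrogen, a methyl group, the neighbouring alcohol carbon and the cyano carbon C3. The alcohol carbon is a stereocentre as well and bears the hydroxyl group, a second methyl group and a hydrogen. C3 has two partners, C8 through a single bond and N7 through a triple bond, and N7 is bonded to C3 alone. The three reacting atoms form a row, C8 to C3 to N7, in which C8 and N7 stand at the two ends with C3 between them. The reactant carries no formal charge. The product is an isocyanide: the new bond C8-N7 links the chain to the nitrogen end of the group, and C8-C3 is lost. C8 now bears N7 in place of C3. N7 carries a formal positive charge and keeps the triple bond to C3, which stands at the end of the molecule with a formal negative charge and no other partner. Measured from the minimum at the reactant end of the path, the two barriers share one level, B3LYP-D3(BJ)/def2-SVP, which also gave geometries and harmonic frequencies; the gas counts as ideal, 1 atm, 298.15 K; in this class one molecule passes through the saddle point. The Gibbs free energy of activation is the electronic barrier plus the changes in zero-point energy and thermal enthalpy, plus the entropy term, which is minus the temperature times the change in entropy. This step's barrier is 62.5 kcal/mol in electronic energy and 60.5 kcal/mol in free energy: a correction of -2.0 kcal/mol. One molecule keeps its translation and nearly all its rotation: the entropy term alone comes to -0.1 kcal/mol. The class is counted over 250 steps: their median correction is -2.0 kcal/mol, and four in five of them fall between -3.3 kcal/mol and -1.3 kcal/mol; the step told here lies inside that range. Taking 2.0 kcal/mol off the electronic barrier of each of these steps gave the one in free energy to within 1.3 kcal/mol in at least four cases in five: the margin to keep. For this step the median correction gives 60.5 kcal/mol, the computed barrier 60.5 kcal/mol: a gap of 0.0 kcal/mol, inside the margin.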